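Let us begin with the ring in which the bonds change, and for that we put the whole step on the board: `[CH2:8]=[N+:5]=[N-:4].CCN=[C:1]=[S:6]>>CC/N=[C:1]1\[CH2:8][N:5]=[N:4][S:6]1`. At the saddle point the reacting atoms form a ring of five atoms: C8, N5, N4, S6 and C1.

We read the two partners in turn. In `[CH2:8]=[N+:5]=[N-:4]` the methylene carbon C8 is bonded to N5, and N5 to the terminal nitrogen N4; the drawing places a formal plus charge on N5 and a formal minus charge on N4. In `CCN=[C:1]=[S:6]` the central carbon C1 carries a double bond to S6 and a double bond to the nitrogen that bears the ethyl group. Now we turn to the right-hand side, `CC/N=[C:1]1\[CH2:8][N:5]=[N:4][S:6]1`. C8 is joined to C1 and N4 is joined to S6, so two bonds form: C8-C1 and N4-S6. In the drawing C8-N5 drops to a single bond, and C1-S6 drops to a single bond as well. The nitrogen with the ethyl group keeps its double bond to C1, and the formal charges are gone.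

The step drawn here, read from left to right, is a 1,3-dipolar cycloaddition of a diazo compound to an isothiocyanate.

The saddle point and the minima on both sides were optimised at B3LYP-D3(BJ)/def2-SVP in gas phase, and each other level on our list is a single point on those structures. Three questions stay open. How high is the saddle point above the separated molecules? How far does that number differ from level to level? And where does the product lie against the separated molecules at each of them?

What follows is electronic energy at B3LYP-D3(BJ)/def2-SVP in the gas phase wherever nothing else is named, with each barrier counted from the separated molecules. For the geometry's own level we write down a 17.8 kcal/mol barrier in electronic energy above the separated molecules at B3LYP-D3(BJ)/def2-SVP in the gas phase. Next on the board stands a 17.0 kcal/mol barrier in electronic energy above the separated molecules at PBE0-D3(BJ)/def2-SVP//B3LYP-D3(BJ)/def2-SVP in the gas phase. On the line beneath it we put a 22.1 kcal/mol barrier in electronic energy above the separated molecules at M06-2X/def2-TZVP//B3LYP-D3(BJ)/def2-SVP in the gas phase. The last line of the column carries a 20.4 kcal/mol barrier in electronic energy above the separated molecules at ωB97M-V/def2-TZVP//B3LYP-D3(BJ)/def2-SVP in the gas phase.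

Now the other end of the step, with the product set against the two separated molecules. The geometry's own level gives a reaction energy in electronic energy between the separate, relaxed molecules of the two sides at B3LYP-D3(BJ)/def2-SVP in the gas phase that comes to -7.5 kcal/mol. Next in the column we have a reaction energy in electronic energy between the separate, relaxed molecules of the two sides at PBE0-D3(BJ)/def2-SVP//B3LYP-D3(BJ)/def2-SVP in the gas phase that comes to -13.0 kcal/mol. Beneath it we write a reaction energy in electronic energy between the separate, relaxed molecules of the two sides at M06-2X/def2-TZVP//B3LYP-D3(BJ)/def2-SVP in the gas phase that comes to -9.7 kcal/mol. The column closes with a reaction energy in electronic energy between the separate, relaxed molecules of the two sides at ωB97M-V/def2-TZVP//B3LYP-D3(BJ)/def2-SVP in the gas phase that comes to -14.5 kcal/mol.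

How far does each single point stand from the geometry's own level? We go back to the barriers and take the names in the order of the board. Set against B3LYP-D3(BJ)/def2-SVP, PBE0-D3(BJ)/def2-SVP//B3LYP-D3(BJ)/def2-SVP moves the barrier, counted from the separated molecules, by 0.8 kcal/mol, which counts as about the same, both in electronic energy in the gas phase. For the next name in the column, set against B3LYP-D3(BJ)/def2-SVP, M06-2X/def2-TZVP//B3LYP-D3(BJ)/def2-SVP raises the barrier, counted from the separated molecules, by 4.3 kcal/mol, both in electronic energy in the gas phase. One name remains, and for it, set against B3LYP-D3(BJ)/def2-SVP, ωB97M-V/def2-TZVP//B3LYP-D3(BJ)/def2-SVP raises the barrier, counted from the separated molecules, by 2.6 kcal/mol, both in electronic energy in the gas phase.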